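Start with what sits at the reacting atoms in this reaction: `[CH2:2]=[S+:6][O-:4].CC(=O)[C:9]#[CH:8]>>CC(=O)[C:9]1=[CH:8][CH2:2][S:6][O:4]1`. The step drawn here, read from left to right, is a 1,3-dipolar cycloaddition of a sulfine (a thiocarbonyl oxide) to an alkyne.

What do you see in the left-hand molecule, `[CH2:2]=[S+:6][O-:4]`? It is a chain of three heavy atoms. C2 is a methylene end: it bears two hydrogens and is double-bonded to S6. S6 has a single bond to O4. Now look at the formal charges: S6 carries the plus and O4 carries the minus, and they stand on neighbouring atoms. C2 has no substituent at all beyond its hydrogens.

And the right-hand molecule, `[CH:8]#[C:9]C(C)=O`? It is a terminal alkyne, with a triple bond between C8 and C9. C8 bears one hydrogen. C9 bears an acetyl group, which places a carbonyl carbon directly next to the triple bond, with a methyl group on the far side of that carbonyl. You can see that the two ends of the alkyne differ: one carries a hydrogen, the other the acetyl group.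

Which end meets which? Read it off the labels. The methylene carbon C2 joins the hydrogen-bearing C8, and that is a new carbon-carbon bond, C2-C8. The oxygen O4 joins the acetyl-bearing C9, and that is a new carbon-oxygen bond, O4-C9. Two bonds form, then, one at each end of the three-atom chain.

What happens to the multiple bonds? C2-S6 drops to a single bond, and the triple bond C8-C9 drops to a double bond.

What is new in the product, `CC(=O)C1=CCSO1`? It has a ring of five atoms, in which sulfur and oxygen are neighbours, and it carries no formal charges. The acetyl group stands on the ring as a substituent, and none of its own bonds changes.

B3LYP-D3(BJ)/def2-SVP for energies, geometries and harmonic frequencies alike, ideal gases at 298.15 K and 1 atm each; in this class two molecules meet at the saddle point, and barriers count from the separated molecules. The Gibbs free energy of activation is the electronic barrier plus the changes in zero-point energy and thermal enthalpy, plus the entropy term, which is minus the temperature times the change in entropy. In electronic energy 6.6 kcal/mol, in free energy 19.9 kcal/mol: this reaction's correction comes to +13.3 kcal/mol. The entropy term alone comes to +12.7 kcal/mol: at the saddle point two molecules move as one unit, and free motion has turned into vibration. Four in five of 615 counted reactions of the class show a correction from +12.6 kcal/mol to +15.3 kcal/mol, median +13.8 kcal/mol; here it lies inside that range. For a further reaction of the class: its electronic barrier plus 13.8 kcal/mol, margin 1.5 kcal/mol: enough in at least four of five counted reactions. Here: 20.4 kcal/mol by the sum, 19.9 kcal/mol by the calculation: 0.5 kcal/mol apart, inside the margin. The def2-SVP basis is too small for the bonds of oxidised sulfur. On the same geometries the more reliable ωB97M-V/def2-TZVP gives this step an electronic barrier of 17.5 kcal/mol.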